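The fluoro member: `O=[C:5]=[CH:8]F.CC(C)OC[CH:7]=[O:2]>>CC(C)OC[C@@H:7]1[C@@H:8](F)[C:5](=O)[O:2]1`

The chloro member: `O=[C:5]=[CH:8]Cl.CC(C)OC[CH:7]=[O:2]>>CC(C)OC[C@@H:7]1[C@@H:8](Cl)[C:5](=O)[O:2]1`

Each of the two reactions drawn here, read from left to right, is a [2+2] cycloaddition of a ketene with a carbonyl compound to a beta-lactone.

One swap separates the two drawings: the fluoro member has fluorine on C8, the chloro member has chlorine there, and every other atom is the same. Each reaction starts from two molecules. One is the ketene, fluoroketene in the fluoro member and chloroketene in the chloro member: C8 carries the halogen and one hydrogen and is double-bonded to C5, and C5 also has a double bond to the ketene oxygen. The other molecule is common to both members, the aldehyde isopropoxyacetaldehyde: its carbonyl carbon C7 is double-bonded to O2 and carries a methylene group, linked through an ether oxygen to an isopropyl group.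

In both reactions two bonds form, C8-C7 and C5-O2. C8-C5 drops to a single bond, and C7-O2 drops to a single bond. The halogen sits directly on C8, an atom of the new C8-C7 bond.

Each product is a beta-lactone, with a four-membered ring. In it, C5 is the carbonyl carbon, bonded to O2 and C8; C8 keeps the halogen and a hydrogen; C7 keeps a hydrogen and the isopropoxymethyl side chain. Both products are drawn with a defined configuration at C7 and C8.

A gap is called only where it is larger than 1.0 kcal/mol; the level and the medium stay the same throughout: B3LYP-D3(BJ)/def2-SVP, in the gas phase; both kinds of energy rest on the geometries computed at B3LYP-D3(BJ)/def2-SVP, and the harmonic frequencies are computed there too; a barrier means, for both members, the height above the separated molecules; 298.15 K and 1 atm, ideal gas, are the conditions of the free energies; at the saddle point the two molecules move as one: of two molecules' translation and rotation only one molecule's is left, and the free energy counts that loss where the electronic energy does not.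

The fluoro member comes to a barrier of 6.8 kcal/mol in electronic energy, the chloro member to one of 11.2 kcal/mol, a gap of 4.4 kcal/mol with the fluoro member as the lower.

In free energy the calculation gives 20.5 kcal/mol for the fluoro member and 25.4 kcal/mol for the chloro member; the fluoro member's is the lower by 4.9 kcal/mol.

The change from electronic energy to free energy moves the fluoro member's barrier by +13.7 kcal/mol and the chloro member's by +14.2 kcal/mol; the gap, the chloro member's barrier less the fluoro member's, goes from +4.4 kcal/mol to +4.9 kcal/mol: a move of 0.5 kcal/mol.

Over 461 counted pairs, made of 357 reactions of this class, barriers move by 14.1 kcal/mol in the median, gaps by 0.3 kcal/mol, each taken without its sign; in eight of ten pairs the gap moves by 0.8 kcal/mol at most; among the 338 pairs with a called gap in electronic energy the order is the same in free energy for 325, the other way round for none and too close to call for 13; the count takes in this pair too.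

Turning to a further pair of the class, carry the gap over from electronic energy to free energy unchanged and allow 0.8 kcal/mol, which covers eight cases of ten; a barrier by itself moves by 14.1 kcal/mol in the median, at least twice as far as a gap (0.3 kcal/mol); how true the harmonic treatment is lies outside these numbers.

Here the gap moves by 0.5 kcal/mol, which is within the allowance of 0.8 kcal/mol; the order of the two holds, with the fluoro member the lower in electronic energy as in free energy.

How often such an estimate holds was counted on some computed cases of the class; for further cases it may hold less often.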